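`CC(C)/[CH:6]=[S+:1]/[O-:5].O=C[CH:4]=[CH2:9]`

Which atoms make up the ring in which the bonds change in this step?

At the saddle point the reacting atoms form a ring of five atoms, C6, S1, O5, C9 and C4, and the reaction that brings them there is `CC(C)/[CH:6]=[S+:1]/[O-:5].O=C[CH:4]=[CH2:9]>>CC(C)[C@H:6]1[S:1][O:5][CH2:9][C@H:4]1C=O`. The step drawn here, read from left to right, is a 1,3-dipolar cycloaddition of a sulfine (a thiocarbonyl oxide) to an alkene. This sulfine has two forms, and this step starts from the one with the larger group on carbon across from the oxygen; its barrier and reaction energy count from that form alone. Take the two partners one at a time. The sulfine `CC(C)/[CH:6]=[S+:1]/[O-:5]` has C6 doubly bonded to S1, and C6 bears a hydrogen and an isopropyl group. S1 carries the positive formal charge and is singly bonded to O5, which carries the negative one. The alkene `[CH2:9]=[CH:4]C=O` has the double bond C4-C9: C9 is a methylene end, and C4 bears a hydrogen and the formyl group. Two bonds form, C6-C4 and O5-C9, joining the carbon and oxygen ends of the sulfine to the two alkene carbons. C6-S1 drops to a single bond, and C4-C9 drops to a single bond. The transition state is endo, with the formyl group s-trans to the reacting C4-C9 double bond. The product `CC(C)[C@H:6]1[S:1][O:5][CH2:9][C@H:4]1C=O` is a ring in which S1 and O5 carry no formal charge, C6 bears the isopropyl group and C4 bears the formyl group.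

One level throughout, B3LYP-D3(BJ)/def2-SVP, gas phase, geometries and harmonic frequencies included; in this class two molecules meet at the saddle point; each barrier is taken from the separated molecules. At absolute zero the vibrations still hold energy, the zero-point energy; its change up to the saddle point corrects the electronic barrier. With zero-point energy the barrier of this step reads 5.2 kcal/mol, in electronic energy 3.4 kcal/mol: they differ by the correction, +1.8 kcal/mol. In the 491 steps counted for this class the median correction is +1.5 kcal/mol, four in five from +1.3 kcal/mol to +1.8 kcal/mol; this step's correction lies at the upper end of that range. To estimate a further step of this class, add 1.5 kcal/mol to its electronic barrier and expect to be within 0.3 kcal/mol, as for at least four in five counted steps. Here: 4.9 kcal/mol by the sum, 5.2 kcal/mol by the calculation: 0.3 kcal/mol apart, inside the margin. Oxidised sulfur needs a larger basis than def2-SVP. B3LYP-D3(BJ)/def2-SVP puts this step's electronic barrier too low: on the same geometries ωB97M-V/def2-TZVP gives 15.6 kcal/mol.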